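The ring of atoms in which the bonds change can be read from the reaction as drawn: `CC(=O)/[CH:9]=[N+:5](/C)[O-:4].C[C:2](C=O)=[CH2:3]>>CC(=O)[C@@H:9]1[N:5](C)[O:4][CH2:3][C@@:2]1(C)C=O`. As drawn, from left to right, this step is a 1,3-dipolar cycloaddition of a nitrone to an alkene. In the nitrone, C9 is doubly bonded to N5, which also carries a methyl group and O4, and C9 bears an acetyl group. In the alkene, C2 bears a methyl group and a formyl group and is doubly bonded to C3, a methylene end. Two bonds form, C9-C2 and O4-C3. C9-N5 drops to a single bond, and C2-C3 drops to a single bond. At the saddle point the reacting atoms C9, N5, O4, C3 and C2 form a ring of five atoms, and the shape is endo, with the formyl group as the reference group.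

This saddle point and the minima on both sides were optimised at B3LYP-D3(BJ)/def2-SVP in the gas phase. Every other level below is a single point on those structures. How high is the barrier, what is the reaction energy, and how far do these numbers differ from one level to another?

Unless the sentence names something else, read every energy as electronic energy at B3LYP-D3(BJ)/def2-SVP in the gas phase and every barrier as measured from the separated molecules. For the step as drawn, the calculation gives a 6.1 kcal/mol barrier above the separated molecules, in electronic energy at B3LYP-D3(BJ)/def2-SVP in the gas phase. Across the whole step there is a reaction energy that comes to -20.1 kcal/mol between the separate, relaxed molecules of the two sides, in electronic energy at B3LYP-D3(BJ)/def2-SVP in the gas phase.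

The next level, B3LYP/def2-SVP, carries no dispersion term. Its single points yield a 16.5 kcal/mol barrier above the separated molecules, in electronic energy at B3LYP/def2-SVP//B3LYP-D3(BJ)/def2-SVP in the gas phase. The whole step comes out with a reaction energy that comes to -10.5 kcal/mol between the separate, relaxed molecules of the two sides, in electronic energy at B3LYP/def2-SVP//B3LYP-D3(BJ)/def2-SVP in the gas phase. At B3LYP-D3(BJ)/def2-SVP, in electronic energy, the D3(BJ) dispersion term lowers the barrier, counted from the separated molecules, by 10.4 kcal/mol.

Another functional with a dispersion term and the same basis set makes up PBE0-D3(BJ)/def2-SVP. Its single points yield a 4.6 kcal/mol barrier above the separated molecules, in electronic energy at PBE0-D3(BJ)/def2-SVP//B3LYP-D3(BJ)/def2-SVP in the gas phase. Beside that barrier stands a reaction energy that comes to -27.5 kcal/mol between the separate, relaxed molecules of the two sides, in electronic energy at PBE0-D3(BJ)/def2-SVP//B3LYP-D3(BJ)/def2-SVP in the gas phase. In electronic energy in the gas phase, the change from B3LYP-D3(BJ)/def2-SVP to PBE0-D3(BJ)/def2-SVP//B3LYP-D3(BJ)/def2-SVP lowers the barrier, counted from the separated molecules, by 1.5 kcal/mol.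

One further level keeps the same basis set. Here the saddle point stands at a 7.9 kcal/mol barrier above the separated molecules, in electronic energy at ωB97X-D/def2-SVP//B3LYP-D3(BJ)/def2-SVP in the gas phase. For the whole step the calculation has a reaction energy that comes to -28.4 kcal/mol between the separate, relaxed molecules of the two sides, in electronic energy at ωB97X-D/def2-SVP//B3LYP-D3(BJ)/def2-SVP in the gas phase. In electronic energy in the gas phase, the change from B3LYP-D3(BJ)/def2-SVP to ωB97X-D/def2-SVP//B3LYP-D3(BJ)/def2-SVP raises the barrier, counted from the separated molecules, by 1.8 kcal/mol.

Two levels remain, and they differ in basis set. At the first of them, the step's saddle point is assigned a 5.7 kcal/mol barrier above the separated molecules, in electronic energy at M06-2X/6-31G(d)//B3LYP-D3(BJ)/def2-SVP in the gas phase. Its two sides are then separated by a reaction energy that comes to -31.2 kcal/mol between the separate, relaxed molecules of the two sides, in electronic energy at M06-2X/6-31G(d)//B3LYP-D3(BJ)/def2-SVP in the gas phase. In electronic energy in the gas phase, the change from B3LYP-D3(BJ)/def2-SVP to M06-2X/6-31G(d)//B3LYP-D3(BJ)/def2-SVP moves the barrier, counted from the separated molecules, by 0.4 kcal/mol: the two values count as about the same.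

With the other basis set, the saddle point is assigned an 8.2 kcal/mol barrier above the separated molecules, in electronic energy at M06-2X/6-311+G(d,p)//B3LYP-D3(BJ)/def2-SVP in the gas phase. The two sides of the step stand at a reaction energy that comes to -27.2 kcal/mol between the separate, relaxed molecules of the two sides, in electronic energy at M06-2X/6-311+G(d,p)//B3LYP-D3(BJ)/def2-SVP in the gas phase. In electronic energy in the gas phase, the change from B3LYP-D3(BJ)/def2-SVP to M06-2X/6-311+G(d,p)//B3LYP-D3(BJ)/def2-SVP raises the barrier, counted from the separated molecules, by 2.1 kcal/mol.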